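`Fc1ccccc1[C@H:3]([CH:8]=[CH2:9])[O:2][C:5]#[N:4]`

Two paths leave from one constitution and differ in a single feature of what they make. The starting structure has an ortho-fluorophenyl group on a carbon, C3, and the same carbon bears a hydrogen, a vinyl group (C8 and C9) and an oxygen, O2. That oxygen carries a cyano group, C5 and N4. The E-alkene path starts from `Fc1ccccc1[C@H:3]([CH:8]=[CH2:9])[O:2][C:5]#[N:4]` and the Z-alkene path from `Fc1ccccc1[C@@H:3]([CH:8]=[CH2:9])[O:2][C:5]#[N:4]`: the same atoms in the same connections, drawn as mirror images. The drawn sense at C3 is arbitrary, and either enantiomer can take either path.

Both paths run through the same list of bond changes. N4-C9 forms, and O2-C3 breaks. C3-C8 rises to a double bond, and C8-C9 drops to a single bond. C5-O2 rises to a double bond, and N4-C5 goes from a triple to a double bond. C9 is a methylene end in the reactant and a methylene joined to N4 in the product. C5 stays bonded to O2 and N4 on both sides of the reaction, and the ortho-fluorophenyl group stays on C3. Written in one line, the E-alkene step is `Fc1ccccc1[C@H:3]([CH:8]=[CH2:9])[O:2][C:5]#[N:4]>>Fc1ccccc1/[CH:3]=[CH:8]/[CH2:9][N:4]=[C:5]=[O:2]`. It ends at `O=C=NC/C=C/c1ccccc1F`, an isocyanate, and the Z-alkene path ends at `O=C=NC/C=C\c1ccccc1F`. The two products differ in the geometry of the new double bond alone. Each path makes and breaks the same bonds as the other, and the fork is one of name: E-alkene or Z-alkene.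

On each path the reacting atoms C3, C8, C9, N4, C5 and O2 form a ring of six atoms at the transition state. Three questions are open. How far has each path carried the forming and the breaking bond at its transition state? How high is the barrier on each path? And does the alkene geometry leave a trace in the distances of the ring?

By bond order is meant the Wiberg bond order in the IAO basis, at B3LYP-D3(BJ)/def2-SVP. Two distances carry the story at each transition state: N4-C9 for the bond on its way in, and O2-C3 for the bond on its way out. The E-alkene path comes to a saddle point with lengths of 2.68 Å for N4-C9 and 1.99 Å for O2-C3 at the E-alkene transition state. In this ring, at the E-alkene transition state, N4-C9 is less advanced than O2-C3. The Z-alkene path comes to its own saddle point with lengths of 2.60 Å for N4-C9 and 2.05 Å for O2-C3 at the Z-alkene transition state, and at the Z-alkene transition state, N4-C9 is less advanced than O2-C3.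

Across the pair, the transition state is early in both paths, and the two paths are about the same in the mean share of their change in bond order that the two forming and breaking bonds have made and the synchronicity, all at the transition state. What separates the two saddle points lies in the individual distances. For the forming bond, N4-C9 at the E-alkene transition state, 2.68 Å, is longer than that bond at the Z-alkene transition state, 2.60 Å. For the breaking bond, O2-C3 at the Z-alkene transition state, 2.05 Å, is longer than that bond at the E-alkene transition state, 1.99 Å.

The energies come next, and with them the convention for reading them: what follows is electronic energy at ωB97M-V/def2-TZVP on geometries from B3LYP-D3(BJ)/def2-SVP in the gas phase wherever nothing else is named, with each barrier counted from the reactant at its lowest located minimum. Between the two paths, going from the E-alkene path to the Z-alkene path raises the barrier in electronic energy above the reactant at its lowest located minimum at ωB97M-V/def2-TZVP//B3LYP-D3(BJ)/def2-SVP in the gas phase by 4.5 kcal/mol, from 14.9 kcal/mol to 19.4 kcal/mol. On these computed barriers, the E-alkene path is favoured over the Z-alkene path, of the paths computed.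

Does the O2-C3 distance at the transition state go along with the barrier in this pair?

In this pair the lower barrier in electronic energy above the reactant at its lowest located minimum at ωB97M-V/def2-TZVP//B3LYP-D3(BJ)/def2-SVP in the gas phase goes with the shorter O2-C3 distance at the transition state.

Now the reaction energies. Between the two products, the reaction energy in electronic energy between the separate, relaxed molecules of the two sides at ωB97M-V/def2-TZVP//B3LYP-D3(BJ)/def2-SVP in the gas phase on the E-alkene path, -28.7 kcal/mol, is lower than that on the Z-alkene path, -27.5 kcal/mol. The barriers return at the close of this discussion, and the barrier in electronic energy above the reactant at its lowest located minimum at B3LYP-D3(BJ)/def2-SVP in the gas phase on the Z-alkene path, 13.4 kcal/mol, is higher than that on the E-alkene path, 9.8 kcal/mol.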